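Before any calculation, a forecaster could see the drawn structures, the bonds that change, the level and the medium. It could see no energy and no length from the calculation. Here is the reaction as drawn: `CCc1c([nH]c(c[c:6]1[O-:1])C(C)C)=O.c1cc(F)ccc1[CH2:7][Br:2]>>C(C)(C)c1c[c:6]([O:1][CH2:7]c2ccc(cc2)F)c(c(=O)[nH]1)CC.[Br-:2]`. The drawing shows an SN2 attack on an alkyl halide by an aryloxide.

The substrate is built on a six-membered ring with one nitrogen. An ethyl group, an isopropyl group and a carbonyl group stand on that ring. O1 bears the formal negative charge and is bonded to ring carbon C6. In the fluorobenzyl bromide, C7 is a methylene carbon with Br2 on one side and a fluorinated benzene ring on the other. On the product side, O1-C7 forms and C7-Br2 breaks, which leaves bromide as the second product.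

The forecaster reasoned that the charge on O1 was spread through the ring into the carbonyl group, making a fairly weak oxygen nucleophile. It expected part of that spreading to be given up at the saddle point, and that should raise the barrier compared with a simple alkoxide. The forecaster thought that the benzylic carbon was activated by its ring and that bromide was an excellent leaving group. From these points the forecaster guessed a figure for the barrier. The forecaster pictured a transition state with C7-Br2 stretched and O1-C7 long, and it guessed a length for each.

Now to the calculation. The neural network potential OrbMol v2 provided the energies and coordinates. Counting starts at the two partners' complex, with gas-phase electronic energy, where nothing else is named. The calculation lands on a barrier that comes to 13.8 kcal/mol. The blind guess of 14.0 kcal/mol for the barrier was 0.2 kcal/mol too high. The path was followed from one initial conformer.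

Next, the bonds at the transition state. GFN2-xTB gave charges and Wiberg bond orders. On the bromine side, the reactant has a C7-Br2 distance of 1.98 Å at the start of the path, and the saddle point has C7-Br2 at 2.47 Å in the transition structure. The guess of 2.40 Å for C7-Br2 turned out 0.07 Å too short. The same structure has C7-Br2 with a bond order of 0.47.

Charge between the two partners comes into view here as well: the substrate has given up charge at the transition state, and the fluorobenzyl bromide has taken up charge at the transition state.

On the oxygen side, the transition state shows C6-O1 with a bond order of 1.32 at the transition state and O1-C7 with a bond order of 0.28. The product has O1-C7 measuring 1.44 Å at the path's product end, and the saddle point has O1-C7 at 2.07 Å at the transition state. The guess of 2.00 Å for O1-C7 proved 0.07 Å too short. The potential was built to copy ωB97M-V in def2-TZVPD.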